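Question: how does `[H]/N=C(\C)NC(C)N` come apart into `[H]/N=C\C` and `[H]/N=C(\C)N`, what does the transition state look like, and how high is the barrier?

The forecaster could see the drawn structures, the list of bonds that change, the method and the medium. It could see no energy, no length and no bond order. With labels the reaction reads `[H]/N=[C:7](\C)[NH:2][CH:4](C)[NH2:3]>>[H]/[N:2]=[CH:4]\C.[H]/N=[C:7](\C)[NH2:3]`. In the reactant C7 carries a methyl group and an imine nitrogen, and it is bonded to N2. N2 is bonded to C4, which carries a methyl group and the amino nitrogen N3. In the products C7 is attached to N3, and N2 and C4 share a double bond in a separate molecule. The bond C7-N3 forms. The bond C7-N2 breaks. The bond N3-C4 breaks. The bond C4-N2 rises to a double bond. The reacting atoms C7, N2, C4 and N3 form a ring of four atoms at the transition state.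

The forecaster pictured C7 being handed from N2 to N3. It reasoned that the lone pair on N3 would have to reach C7 at a sharp angle while N3 was still tied to C4. It also thought that the growing double bond between N2 and C4 would overlap poorly with the orbitals of the breaking and forming bonds, and it expected both points to make the step costly. On the other side, the forecaster argued that C7 should already attract a nucleophile and that its attached nitrogen could take up extra negative charge. It thought that the methyl group on C4 would steady positive character growing there. The forecaster assumed that the step would cost energy overall, so that the top would come only after much reorganisation of bonds. From these points it guessed its barrier.

For the geometry, the forecaster reasoned that C7 would pass between the two nitrogens through an almost symmetric ring. The breaking and the forming bond at C7 should therefore be alike in length, both stretched beyond a normal single bond. The forming one was expected to be somewhat the shorter, since the forecaster thought of the attacking amine as the driving nucleophile. It judged that the reorganisation would stand about midway at the top, and it guessed a central transition state.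

Now the calculation, beginning with the geometry around C7. The new bond appears in the optimised saddle point as C7-N3 measuring 1.55 Å at the transition state, and the path leaves it as C7-N3 measuring 1.37 Å at the product end of the path. The blind forecast of 1.86 Å for C7-N3 at the transition state is 0.31 Å longer than the calculated value. The bond that C7 gives up starts as C7-N2 measuring 1.39 Å at the reactant end of the path, and the saddle point has C7-N2 measuring 1.93 Å at the transition state. On this second distance, the forecast of 1.92 Å for C7-N2 is 0.01 Å shorter than the calculated value and counts as a hit. The remaining breaking bond goes from N3-C4 measuring 1.47 Å at the reactant end of the path to N3-C4 measuring 1.59 Å at the transition state.

How far have the bonds come? One convention is needed here: by bond order is meant the Wiberg bond order in the IAO basis, by charge the IAO charge, at B3LYP-D3(BJ)/def2-SVP. C7-N3 has covered 69% of the way to its product bond order at the transition state, and C7-N2 has covered 61% of the way to its product bond order. N3-C4 has covered 22% of the way to its product bond order. Between these two bonds to N3, along the path N3-C4 lags behind C7-N3. The bond inside the future imine shows a C4-N2 bond order of 1.15 at the transition state. On average the three forming and breaking bonds stand at 51% of their change in bond order. As to where the saddle point lies, the blind forecast that the transition state would be central holds: the transition state is central.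

The charges on the two nitrogens can be followed as well. The calculation has N2 with a charge of -0.35 e at the reactant end of the path and N2 with a charge of -0.61 e at the transition state. Its partner is N3 with a charge of -0.56 e at the reactant end of the path and N3 with a charge of -0.28 e at the transition state.

Last come the energies, and their convention is this: what follows is electronic energy at M06-2X/def2-TZVP on geometries from B3LYP-D3(BJ)/def2-SVP in the gas phase wherever nothing else is named, with each barrier counted from the minimum at the reactant end of the path. The path runs in one stage. Between its two ends the computation finds a reaction energy of 11.6 kcal/mol in electronic energy between the minima at the two ends of the path at M06-2X/def2-TZVP//B3LYP-D3(BJ)/def2-SVP in the gas phase. The climb to the four-membered saddle point comes out as a barrier of 64.3 kcal/mol in electronic energy above the minimum at the reactant end of the path at M06-2X/def2-TZVP//B3LYP-D3(BJ)/def2-SVP in the gas phase. The blind forecast of 42.0 kcal/mol for the barrier in electronic energy above the minimum at the reactant end of the path at M06-2X/def2-TZVP//B3LYP-D3(BJ)/def2-SVP in the gas phase lies 22.3 kcal/mol under the calculated value.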